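The bonds to deal with in `O=[C:1]1[CH2:8][CH2:3][C@@H:7]1c1ccccn1>>O=[C:1]=[CH2:8].c1ccc([CH:7]=[CH2:3])nc1` are four: C8-C3 breaks, C7-C1 breaks, C8-C1 rises to a double bond and C3-C7 rises to a double bond. The starting material is `O=[C:1]1[CH2:8][CH2:3][C@@H:7]1c1ccccn1`, a cyclobutanone: a ring of four carbons, one of which is the ketone carbon. Walking round the ring from the ketone, C1 holds the carbonyl oxygen and is joined to C8, C8 is joined to C3, C3 is joined to C7, and C7 closes the ring on C1. The two bonds that break lie opposite each other in the ring and share no atom.

C8 and C3 are plain methylene groups with two hydrogens each. C7 carries one hydrogen and a pyridine ring, attached through the ring carbon next to the ring nitrogen. The pyridine ring therefore stands directly on a reacting atom, and C7 is the neighbour of the ketone carbon C1. C7 is also the one stereocentre drawn in the starting material. The four-membered ring has no other substituent.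

One product is `[CH2:8]=[C:1]=O`, ketene, built from C1 and C8: the carbonyl oxygen stays on C1, and C8 is its methylene end. The other product is `[CH2:3]=[CH:7]c1ccccn1`, a vinylpyridine, built from C7 and C3: the pyridine ring stays on C7, which keeps its one hydrogen, and C3 is the methylene end of the vinyl group. The drawn stereocentre at C7 is gone in this product. The pyridine ring is drawn the same on both sides of the arrow. Every atom of the starting material ends up in one of these two molecules, with nothing added.

For this reaction's class there is a card, counted over 32 reactions that we computed ourselves; as drawn, each is a [2+2] cycloreversion of a cyclobutanone to a ketene and an alkene, and each has a path that joins its two ends; all of them start from a 2-substituted cyclobutanone or a 3-substituted cyclobutanone; of this reaction the same holds, and the card was counted without it. A barrier counts from the minimum at the reactant end of the path; all energies are electronic, at ωB97M-V/def2-TZVP//B3LYP-D3(BJ)/def2-SVP in the gas phase. The card's median barrier, 55.2 kcal/mol, serves as the estimate for this reaction; eight of ten of the card's barriers lie between 49.3 kcal/mol and 58.6 kcal/mol. As an estimate for a member left out, the median of the others has a mean absolute error of 3.6 kcal/mol; for 41% of the members it lies within two kcal/mol. Calculated, this reaction's barrier is 53.1 kcal/mol. This barrier lies inside the span in which eight of ten of the card's barriers lie. The estimate missed by 2.1 kcal/mol, too high; that is smaller than the card's mean error of 3.6 kcal/mol. At the saddle point, C8-C3 measures 2.46 Å to 2.65 Å in eight of ten of the card's reactions; the estimate, their median, is 2.58 Å, the calculated length 2.36 Å, 0.22 Å apart; C7-C1 measures 1.68 Å to 1.81 Å in eight of ten of the card's reactions; the estimate, their median, is 1.73 Å, the calculated length 1.86 Å, 0.13 Å apart. The saddle point is central, judged by how far the bond changes have come.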